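`COCCC[C:6](C)([CH3:8])[Se@:7](C)=[O:4]>>COCCC[C:6](C)=[CH2:8].C[Se:7][OH:4]`

`C[Se@@:7](=[O:4])[C:6](C)(CCC(=O)C(F)(F)F)[CH3:8]>>C[Se:7][OH:4].C[C:6](CCC(=O)C(F)(F)F)=[CH2:8]`

The pair shown is made of two reactions of a single class: each time, from left to right as drawn, a selenoxide syn elimination.

In both reactions the left-hand side holds the same reacting core: Se7 carries a methyl group and the oxygen O4 and is bonded to the quaternary carbon C6, which also bears two methyl groups, one of them C8 with its hydrogen H8, and a carbon chain. Each left-hand side is one molecule. Each right-hand side is two molecules: an alkene with C6 and C8 as its double-bonded carbons, and a small selenium compound in which Se7 is joined to O4 and O4 bears the former H8. The new bond is H8-O4. H8-C8 and C6-Se7 are lost. C8-C6 rises to a double bond, and the selenium-oxygen bond, drawn double on the left-hand side, is drawn single on the right-hand side. The one group that is changed stands at the end of the carbon chain: a methoxymethyl group in the methoxymethyl member, a trifluoroacetyl group in the trifluoroacetyl member. Two methylene carbons separate it from C6 on both sides of each reaction, further off than any atom whose bonds change. On the right-hand side it stands in the alkene, and the selenium compound is the same for both members.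

The structures of reactants and products were optimised once, at B3LYP-D3(BJ)/def2-SVP, and both levels use them; reaction energies are ranked with their signs, the more negative being the lower, and not ranked at 1.0 kcal/mol or less apart; only the level changes; the reaction energies stay electronic and in the gas phase; a reaction energy is, for both members, the difference between the separate, relaxed molecules of the two sides, left-hand side subtracted from right-hand side.

For the reaction energy at B3LYP-D3(BJ)/def2-SVP the calculation returns 5.8 kcal/mol for the methoxymethyl member and 3.9 kcal/mol for the trifluoroacetyl member; the trifluoroacetyl member's reaction energy is the lower of the two, by 1.9 kcal/mol.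

The reaction energies at ωB97M-V/def2-TZVP are 2.9 kcal/mol (the methoxymethyl member) and 3.0 kcal/mol (the trifluoroacetyl member), 0.1 kcal/mol from each other: no lower member is named.

The trifluoroacetyl member's reaction energy less the methoxymethyl member's equals the energy of an exchange on paper, in which the trifluoroacetyl member's reaction runs forwards and the methoxymethyl member's backwards.

Between B3LYP-D3(BJ)/def2-SVP and ωB97M-V/def2-TZVP the shifts in reaction energy are -2.9 kcal/mol for the methoxymethyl member, -0.9 kcal/mol for the trifluoroacetyl member: the difference goes from -1.9 kcal/mol to +0.1 kcal/mol, a change of 2.0 kcal/mol.

In this class, where 75 pairs of 78 reactions are counted, a pair's difference changes by a median of 0.7 kcal/mol, against 0.6 kcal/mol for a reaction energy alone, both as sizes; in eight pairs out of ten the change is 1.4 kcal/mol or less; of 54 pairs with a lower member at B3LYP-D3(BJ)/def2-SVP, that member is still the lower at ωB97M-V/def2-TZVP in 41, the other one in none, and the call is too close in 13; this pair is one of the pairs counted for the class.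

If a pair is a new one of this class, the difference at ωB97M-V/def2-TZVP can be put equal to the one at B3LYP-D3(BJ)/def2-SVP, a rule that is off by 1.4 kcal/mol or less eight times out of ten; in 41 of the 54 ranked pairs the lower member stays the same; here the difference is no steadier than a single reaction energy, whose median shift is 0.6 kcal/mol against 0.7 kcal/mol; agreement between the two settings is counted; the accuracy of either level is a separate matter.

Held against that rule, this pair's difference changes by 2.0 kcal/mol, outside the rule's 1.4 kcal/mol; and a ranking is possible at B3LYP-D3(BJ)/def2-SVP (the trifluoroacetyl member lower) but not at ωB97M-V/def2-TZVP.

How often such an estimate holds was counted on some computed cases of the class; for further cases it may hold less often.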